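A: The problem as it is set. Take the step `CC1C[C:1](C)(C)[C:8]1(O)[OH:4]>>CC(C[CH:1](C)C)[C:8](O)=[O:4]`. How high is the barrier, and which of the two breaking bonds, O4-H4 or C1-C8, has come further at the transition state? On the convention: energies are given in electronic energy at B3LYP-D3/TZVP in the gas phase, unless something else is named, and a barrier is counted from the reactant as the data set optimised it on its own. The saddle point and the energies, at B3LYP-D3/TZVP, come from the RGD1 data set, which assigned the saddle point to this reaction with a trained classifier and reports no path followed from it at a DFT level; ours, on the data set's geometries, are the bond orders and charges, at B3LYP-D3(BJ)/def2-SVP. The data set lists this step in the opposite direction: the side told here as the reactant is the one that it lists as the product, and the barrier told here is counted from the data set's own energies of the saddle point and of that side.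

B: Begin with the structures. What do you read off them?

A: The reactant `CC1C[C:1](C)(C)[C:8]1(O)[OH:4]` is a ring of four carbons. C8 bears two hydroxyl groups, one of them O4 with H4. Its ring neighbour C1 bears two methyl groups. The product `C[CH:1](C)CC(C)[C:8](=[O:4])O` is an open chain with a carboxylic acid group at C8.

B: Which bonds change between the two pictures?

A: C1-C8 breaks, and that opens the ring. O4-H4 breaks, and C1-H4 forms. C8-O4 rises to a double bond. The reacting atoms C1, C8, O4 and H4 form a ring of four atoms at the transition state.

B: A hydrogen handed across four atoms. What would one expect from the structures alone?

A: A forecaster who saw only the structures reasoned that a four-atom ring would force the hydrogen into a tight, bent arrangement, and it expected that to be costly. It thought the opening of the small ring should ease the cost. It reasoned that the two methyl groups on C1 would stabilise the carbon end of the breaking bond. It also expected the second hydroxyl group on C8 to help the developing carbonyl group. The forecaster weighed the penalty against these helps and guessed a barrier accordingly.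

B: And the geometry?

A: The forecaster pictured the ring bond as stretched but not gone. It expected the hydrogen to sit closer to oxygen than to carbon.

B: Then the barrier.

A: The calculation gives a barrier in electronic energy at B3LYP-D3/TZVP in the gas phase (above the reactant as the data set optimised it on its own) that comes to 64.2 kcal/mol. On the barrier: the blind forecast of 50.0 kcal/mol for the barrier in electronic energy at B3LYP-D3/TZVP in the gas phase (above the reactant as the data set optimised it on its own) was 14.2 kcal/mol too low.

B: What about the two sides against each other?

A: The calculation gives a -28.9 kcal/mol reaction energy in electronic energy at B3LYP-D3/TZVP in the gas phase (between the molecules of the two sides, each as the data set optimised it on its own). For the way back it gives a reverse barrier in electronic energy at B3LYP-D3/TZVP in the gas phase (above the product as the data set optimised it on its own) that comes to 93.1 kcal/mol.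

B: Now the saddle point itself. Where do the three atoms pairs stand?

A: The geometry shows C1-C8 at 2.02 Å and O4-H4 at 1.24 Å and C1-H4 at 1.55 Å at the transition state. On the ring bond: the forecast of 2.20 Å for C1-C8 was 0.18 Å too long. On the bond from oxygen to hydrogen: the forecast of 1.25 Å for O4-H4 was 0.01 Å too long, which counts as a hit.

B: Distances alone do not tell how far a bond has changed. What is the yardstick?

A: Bond orders: by bond order is meant the Wiberg bond order in the IAO basis, by charge the IAO charge, at B3LYP-D3(BJ)/def2-SVP on the data set's geometries. The saddle point has a bond order of 0.40 for C1-C8 at the transition state, a bond order of 0.35 for O4-H4 and a bond order of 0.22 for C1-H4. The carbonyl bond in the making has a bond order of 1.13 for C8-O4.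

B: And as shares of each bond's change?

A: On the two breaking bonds: C1-C8 stands at 56% of its change in bond order, and O4-H4 stands at 59% of its change in bond order. On the forming bond: C1-H4 stands at 24% of its change in bond order.

B: How do the bonds compare, then?

A: On the breaking pair: at the transition state, O4-H4 and C1-C8 are about equally far along. Against the new bond to carbon: C1-C8 is further along than C1-H4 at the transition state, and at the transition state, O4-H4 is further along than C1-H4.

B: Where does the charge sit on the four atoms?

A: The calculation gives a charge of -0.12 e on C1 at the transition state and a charge of 0.35 e on H4. On the other two it gives a charge of -0.62 e on O4 and a charge of 0.49 e on C8.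

B: And the transition state as a whole?

A: On the average: the three forming and breaking bonds have made 46% of their change in bond order on average, and this is a central transition state.

The answer: a barrier of 64.2 kcal/mol in electronic energy at B3LYP-D3/TZVP in the gas phase (above the reactant as the data set optimised it on its own); O4-H4 and C1-C8 equally far along at the transition state.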